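Two bonds are at stake on our board, in `c1c[n+](ccc1-c1cc2nc([O-])nc-2[nH]c1C)[O-:5].C[CH2:2][Br:1]>>[n+]1([O:5][CH2:2]C)ccc(-c2c([nH]c3nc(nc-3c2)[O-])C)cc1.[Br-:1]`: O5-C2 forms and C2-Br1 breaks. The change drawn is a displacement of halide from an alkyl halide by an anion. Let us read the structures slowly. The substrate has a six-membered ring with a positively charged nitrogen. O5 sits on that nitrogen and carries a formal negative charge. A second oxygen with a formal negative charge sits on the fused part of the molecule, and in the product it bears no ethyl group. C2 is the methylene carbon of the bromoethane, bonded to a methyl group and to Br1. In the product, O5 carries the ethyl group, and Br1 stands alone as bromide.

So we have pictures of the two sides and a saddle point between them. How high is that saddle point? Is the answer one number or several? Energies and coordinates stem from OrbMol v2 (a neural network potential). We agree on one convention before we write anything down: numbers mean gas-phase electronic energy, measured from the isolated molecules, where nothing else is named. For this step the computation gives a barrier of 15.7 kcal/mol in electronic energy above the separate molecules. The path began from a single initial conformer.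

Now we leave bare electronic energy and turn to the next kind that we have. Treating low modes after Grimme places each vibration's entropy between that of a harmonic oscillator and that of a free rotor, the softer vibration lying nearer the rotor, while zero-point energy and enthalpy stay harmonic. The barrier from the isolated molecules goes up by 12.5 kcal/mol once free energy (298 K, 1 atm, low modes after Grimme) takes the place of electronic energy. On that footing we write a barrier of 28.2 kcal/mol in free energy above the isolated molecules.

What about the zero of the count? Two partners offer us two candidates. Counting from the two partners' complex instead of the separate molecules adds 6.3 kcal/mol to the electronic barrier. We add to the board a barrier of 22.0 kcal/mol in electronic energy above the complex of the two partners. Next to it goes a barrier of 23.5 kcal/mol in free energy above the two partners' complex. The potential imitates ωB97M-V in def2-TZVPD.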